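`C=[CH:1][NH:6][C:2](C)(C)[NH2:3]`

A: Look at C2-N3 in `C=CNC(C)(C)N`: it is the bond from the carbon with the two methyl groups to its amino nitrogen, and the opening step breaks it. With labels the molecule is `C[C:2](C)([NH2:3])[NH:6][CH:1]=[CH2:7]`.
B: Read the drawing out for me. What sits on C2?
A: Two methyl groups, the amino nitrogen N3 and a second nitrogen, N6. N6 bears one hydrogen and the vinyl group. The inner carbon of that group is C1, and its methylene end is C7.
B: Two nitrogens on one carbon, then, and the vinyl group on one of them. What changes between the two sides of the first step?
A: In step 1 N3-C1 forms and N6-C1 and C2-N3 break. Set the two sides next to each other: in the reactant the vinyl group is on N6, in the products it is on N3.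
B: Products, in the plural?
A: Two molecules, `CC(C)=N` and `C=CN`. The one is `C[C:2](C)=[NH:6]`: C2 keeps both methyl groups and N6. C2-N6 rises to a double bond. The other is `[CH2:7]=[CH:1][NH2:3]`: N3 is bonded to C1, and the vinyl double bond is drawn unchanged.
B: And the hydrogens?
A: As drawn, N3 bears two hydrogens on both sides and N6 bears one. Only bonds among carbon and nitrogen change.
B: Which atoms make up the reacting ring at the saddle point?
A: C1, N6, C2 and N3, a ring of four atoms.
B: How far apart are its members there?
A: The optimised saddle point has lengths of 1.56 Å for N3-C1 and 1.80 Å for N6-C1 and 1.59 Å for C2-N3 at the saddle point of step 1.
B: Lengths of bonds between different pairs are awkward to set side by side. Is there a second measure?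
A: Bond orders, with a word on what they are: the charges are IAO charges and the bond orders are of Wiberg's kind, in the IAO basis, at B3LYP-D3(BJ)/def2-SVP on the data set's geometries. On that measure the calculation finds N3-C1 with a bond order of 0.81 at the saddle point of step 1, N6-C1 with a bond order of 0.58 and C2-N3 with a bond order of 0.79. The fourth edge of the ring is C2-N6 with a bond order of 1.08.
B: You now want these two products as the reactants of a further step. What is a label worth once it is carried over?
A: That needs saying in full. The labels are carried from one step into the next, so that an atom has one label throughout. Where a molecule has several like atoms, which of them gets the label is our convention, no finding.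
B: Good. Then the second step.
A: Its reactants are `C[C:2](C)=[NH:6]` and `[CH2:7]=[CH:1][NH2:3]`, each with one double bond. In step 2 C2-C7 and N6-C1 form.
B: Which end of which double bond is joined to which?
A: The imine carbon C2 is joined to the methylene end C7. The imine nitrogen N6 is joined to C1, the carbon that bears the amino group. The product is `CC1(C)CC(N)N1`, with labels `C[C:2]1(C)[CH2:7][CH:1]([NH2:3])[NH:6]1`.
B: What can be read off that drawing?
A: A ring of four atoms has closed, made of C2, C7, C1 and N6. C1-C7 drops to a single bond, and C2-N6 drops to a single bond. N3 stands outside the ring as an amino group on C1, and the two methyl groups are on C2.
B: Which of the two new bonds has the higher bond order at the saddle point?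
A: The reacting atoms form a ring of four atoms there, with lengths of 1.92 Å for C2-C7 and 2.28 Å for N6-C1 at the saddle point of step 2. The new bonds appear as C2-C7 with a bond order of 0.51 and N6-C1 with a bond order of 0.21. The other two edges of the ring appear as C1-C7 with a bond order of 1.13 and C2-N6 with a bond order of 1.24.
B: And what has changed over the whole chain of steps?
A: The bookkeeping is brief. From the first structure to the last, by the labels: N3-C1 and C2-C7 are there at the end and were not at the start; C2-N3 was there at the start and is not at the end; N6-C1 breaks and forms again on the way.
B: The last structure is an isomer of the first, with a ring where there was none. How high are the two saddle points?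
A: Before any energy comes what the numbers are, whose they are and how the two steps were joined. A barrier counts from the side before its step, each molecule optimised on its own; all energies are electronic energies, without zero-point or thermal corrections, at B3LYP-D3/TZVP in the gas phase. The energies are the RGD1 data set's own, at B3LYP-D3/TZVP; the set tied each saddle point to its reaction by a trained classifier and reports no path followed from any of them at a DFT level; bond orders and charges are ours, at B3LYP-D3(BJ)/def2-SVP on its geometries. The numbers do not say that a molecule would take this road: the data set holds each step as an entry of its own, and the joining is ours: one entry's product side is the next entry's reactant side, and its energies in the two entries agree within 0.05 kcal/mol. In kcal/mol, with the starting molecule at zero: step 1 climbs by 69.0 to 69.0 and ends at 9.5; step 2 climbs by 52.8 to 62.3 and ends at 6.4.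
B: Next, what may be read from that profile.
A: On its far side: this chain ends 6.4 kcal/mol above the starting molecule. On its top: no point of this chain lies higher than the saddle point of step 1, 69.0 kcal/mol above the starting molecule. For the second step: step 2's barrier, 52.8 kcal/mol, is counted from the products of step 1, which lie 9.5 kcal/mol above the starting molecule: so the saddle point of step 2 lies 62.3 kcal/mol above the starting molecule. And on the barriers: step 1 has the largest barrier, 69.0 kcal/mol, which is also the largest rise to any later saddle point: judged by electronic energy, it is the slowest step of this chain.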